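Groups on the reacting atoms, read straight off `C[NH:5][O:8][C:2](N)=O>>C[N@@H+:5]([O-:8])[C:2](N)=O`: N5 carries a methyl group and one hydrogen, O8 sits between N5 and C2, and C2 is a carbonyl carbon that also carries an amino group. A carbon-nitrogen bond forms and a carbon-oxygen bond breaks: this step and the other members of its class, steps that start from one molecule, taken from two public data sets and computed anew, share this pattern of bonds. The class takes in which changing bonds share an atom and leaves out all else in a structure; in size the members go up to 10 non-hydrogen atoms.

Note to self, the reactant first: one open chain of six non-hydrogen atoms, uncharged as drawn. The backbone runs from the methyl carbon through N5 and O8 to C2, with the carbonyl oxygen and the amino nitrogen as the two branches on C2. O8 has two single bonds, one to N5 and one to C2. That makes N5 and C2 the two ends of a three-atom run with O8 in the middle, and the new bond joins those ends. The carbamoyl unit, meaning C2 with its carbonyl oxygen and amino group, changes partner: C2-O8 breaks and N5-C2 forms. What is new in the product: N5 bears a formal positive charge and four different substituents (methyl, hydrogen, O8, C2), drawn with a defined configuration, and O8 bears a formal negative charge, bonded to N5 alone.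

The geometries come from B3LYP-D3(BJ)/def2-SVP; the barriers, electronic energies in the gas phase, count from the minimum at the reactant end of the path. 43.0 kcal/mol at B3LYP-D3(BJ)/def2-SVP, 41.4 kcal/mol at ωB97M-V/def2-TZVP: this step's barrier moves by -1.6 kcal/mol between the two. The 120 steps of its class computed alike show -0.6 kcal/mol in the median for that change, eight of ten between -2.1 kcal/mol and +3.6 kcal/mol: this step lies inside that span. Here the allowance outweighs the class's median move, -0.6 kcal/mol; for a next step computed alike expect the barrier at ωB97M-V/def2-TZVP within 4.2 kcal/mol of its barrier at B3LYP-D3(BJ)/def2-SVP plus the class's median: of the steps counted, eight of ten or more bear that out. If nothing is added, this step's barrier at B3LYP-D3(BJ)/def2-SVP is 1.6 kcal/mol off the one at ωB97M-V/def2-TZVP; adding the median gives 42.4 kcal/mol and leaves 1.0 kcal/mol: within the allowance. The 120 steps counted include this step.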